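Student: When somebody quotes the barrier of this cycloaddition, which number do they mean?

Let us begin with the two molecules as drawn. In `CC(=O)[C:5]#[N+:1][O-:9]` the carbon C5 carries an acetyl group on one side and a triple bond to N1 on the other; N1 bears a formal positive charge and its neighbour O9 a formal negative one. In `C[C:8]([N+](=O)[O-])=[CH2:4]` the carbon C8 holds a methyl group and a nitro group, while C4 is a plain methylene end. The product `CC(=O)[C:5]1=[N:1][O:9][CH2:4][C@:8]1(C)[N+](=O)[O-]` is a ring of five atoms as drawn. To reach it, C5-C8 forms and O9-C4 forms. C5-N1 drops to a double bond, and C8-C4 drops to a single bond. The quaternary carbon C8 of the product keeps its methyl and nitro groups and sits next to the carbon that bears the acetyl group.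

There is one saddle point on the way. How high does it lie, and above what? A convention is needed before any value can be named: unless something else is named, an energy here is an electronic energy at ωB97M-V/def2-TZVP on geometries from B3LYP-D3(BJ)/def2-SVP in the gas phase, and a barrier is counted from the separated molecules. With that settled, the calculation finds a barrier in electronic energy above the separated molecules at ωB97M-V/def2-TZVP//B3LYP-D3(BJ)/def2-SVP in the gas phase that comes to 12.5 kcal/mol.

From where else can one count? For two molecules that meet there is a second starting point. The same saddle point then shows a barrier in electronic energy above the complex of the two partners at ωB97M-V/def2-TZVP//B3LYP-D3(BJ)/def2-SVP in the gas phase that comes to 19.4 kcal/mol. How far apart do the two zeros lie at the level of the geometries themselves? There, counted from the complex of the two partners the barrier in electronic energy at B3LYP-D3(BJ)/def2-SVP in the gas phase is 9.7 kcal/mol higher than counted from the separated molecules. Keep basis-set superposition in mind: with a double-zeta basis, partners that sit close use each other's basis functions, so the complex and the saddle point both come out a few kcal/mol too low relative to the separated molecules.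

What do other levels make of the same geometries? Set side by side, the barrier in electronic energy above the separated molecules in the gas phase, always with the saddle point and the minima on both sides as optimised at B3LYP-D3(BJ)/def2-SVP, comes to 7.8 kcal/mol at B3LYP-D3(BJ)/def2-SVP, 14.4 kcal/mol at B3LYP/6-31G(d), 11.0 kcal/mol at M06-2X/6-31G(d), 8.1 kcal/mol at PBE0-D3(BJ)/def2-SVP and 12.5 kcal/mol at ωB97M-V/def2-TZVP. Each of these can also be held against the geometry's own level. For one of them, in electronic energy in the gas phase, the change from B3LYP-D3(BJ)/def2-SVP to B3LYP/6-31G(d)//B3LYP-D3(BJ)/def2-SVP raises the barrier, counted from the separated molecules, by 6.7 kcal/mol. For another, in electronic energy in the gas phase, the change from B3LYP-D3(BJ)/def2-SVP to M06-2X/6-31G(d)//B3LYP-D3(BJ)/def2-SVP raises the barrier, counted from the separated molecules, by 3.2 kcal/mol. For a third, in electronic energy in the gas phase, the change from B3LYP-D3(BJ)/def2-SVP to PBE0-D3(BJ)/def2-SVP//B3LYP-D3(BJ)/def2-SVP moves the barrier, counted from the separated molecules, by 0.3 kcal/mol, which counts as about the same.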